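Here is the step on the board: `[CH2:1]=[O+:4][O-:8].C[C:3]1=[CH:7]CCC1=O>>C[C@:3]12C(=O)CC[C@H:7]1[O:8][O:4][CH2:1]2`. Let us read the left side slowly. In `[CH2:1]=[O+:4][O-:8]`, C1 is a methylene end, doubly bonded to O4, which carries the positive formal charge, and O8 at the far end carries the negative one. In `C[C:3]1=[CH:7]CCC1=O`, the methyl group sits on C3, and C3 is also bonded to the carbonyl carbon of the ring. C7, its partner across the double bond, carries one hydrogen and is bonded to a ring methylene group. The ring of this molecule has five atoms. So one alkene carbon bears a methyl group and a carbonyl neighbour, and the other bears neither.

The step drawn here, read from left to right, is a 1,3-dipolar cycloaddition of a carbonyl oxide to an alkene.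

On the right of the board stands `C[C@:3]12C(=O)CC[C@H:7]1[O:8][O:4][CH2:1]2`, and we can compare the labels. Two bonds form, C1-C3 and O8-C7. C1-O4 drops to a single bond, and C3-C7 drops to a single bond as well. O4 and O8 stay bonded to each other. C3 now has four carbon neighbours: the methyl carbon, the carbonyl carbon, C1 and C7. C7 now has O8 as a neighbour and keeps its hydrogen. The product has a second ring of five atoms, with two oxygens side by side in it.

Several things are open, and we take them one at a time along the path. Our terms come next. Unless something else is named, an energy here is an electronic energy at B3LYP-D3(BJ)/def2-SVP in the gas phase, and a barrier is counted from the complex of the two partners. By bond order is meant the Wiberg bond order in the IAO basis.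

How high is the climb to the transition state? The calculation gives a barrier of 1.4 kcal/mol in electronic energy above the complex of the two partners at B3LYP-D3(BJ)/def2-SVP in the gas phase. Beside it stands a barrier of 2.8 kcal/mol in electronic energy above the complex of the two partners at ωB97M-V/def2-TZVP//B3LYP-D3(BJ)/def2-SVP in the gas phase.

The transition state is of the endo kind. Where on the path does it lie? The transition state comes at 25% of the stretch of the path in which the bonds change. How far have the forming bonds come there in bond order? The two forming bonds have made 18% of their change in bond order at the transition state, on average: by that measure (under 40% early, over 60% late) it is early; where it lies on the way, in per cent of the stretch, is another measure. Which of C1-C3 and O8-C7 has come further at that point? O8-C7 and C1-C3 are about equally far along at the transition state.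

We now look again at the pair C1-C3 and O8-C7. At 48% of the stretch of the path in which the bonds change the electronic energy at B3LYP-D3(BJ)/def2-SVP in the gas phase is 1.9 kcal/mol below the complex of the two partners, with C1-C3 at 2.21 Å (bond order 0.41), O8-C7 at 2.08 Å (0.43).

Do these two bonds change together or one after the other? Along the path O8-C7 and C1-C3 change together. And where does each reach the midpoint of its change? C1-C3 reaches half of its change at 55% of the stretch of the path in which the bonds change, and O8-C7 reaches half of its change at 53% of that stretch.

Once more we look at C1 and C3, and at O8 and C7. At 97% of the stretch of the path in which the bonds change the electronic energy at B3LYP-D3(BJ)/def2-SVP in the gas phase is 45.4 kcal/mol below the complex of the two partners, with C1-C3 at 1.67 Å (bond order 0.89), O8-C7 at 1.54 Å (0.89). At 97% of that stretch the path is not yet at its end: the energy there lies 7.6 kcal/mol above the minimum at the product end of the path. The step has a reaction energy in electronic energy between the minima at the two ends of the path at B3LYP-D3(BJ)/def2-SVP in the gas phase that comes to -53.0 kcal/mol.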